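`O=[S@:7]1[O:1][CH2:4][CH:3]=[CH:9][C@H:8]1c1ncco1`

A: C8 carries the oxazole ring and is bonded to S7, C4 is a methylene end bonded to O1, and S7 also bears a second oxygen: `O=[S@:7]1[O:1][CH2:4][CH:3]=[CH:9][C@H:8]1c1ncco1>>O=[S:7]=[O:1].c1coc(/[CH:8]=[CH:9]/[CH:3]=[CH2:4])n1`. C3 and C9 share the ring's double bond, next to C4 and C8.

B: Which bonds change?

A: C8-S7 and C4-O1 break. C9-C3 drops to a single bond, while C8-C9, C3-C4 and O1-S7 each rise to a double bond.

A: As drawn, from left to right, this step is a retro-hetero-Diels-Alder loss of sulfur dioxide from a sultine to a diene.

B: What would one have guessed from the structures alone?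

A: The forecaster reasoned that C8-S7 and C4-O1 were relatively weak single bonds. It expected the oxazole ring to stabilise radical or cationic character building on C8, and that would ease the barrier. The forecaster thought the bonds lost would outweigh the bonds gained, so the electronic energy should end uphill. It also expected conjugation in the diene and the stability of sulfur dioxide to temper that.

B: How high is the climb?

A: Barriers are counted from the reactant at its lowest located minimum; unless something else is named they are given in electronic energy, in the gas phase, at ωB97M-V/def2-TZVP//B3LYP-D3(BJ)/def2-SVP. For this saddle point the calculation finds a barrier of 22.7 kcal/mol in electronic energy above the reactant at its lowest located minimum at ωB97M-V/def2-TZVP//B3LYP-D3(BJ)/def2-SVP in the gas phase. The blind forecast of 23.0 kcal/mol for the barrier in electronic energy above the reactant at its lowest located minimum at ωB97M-V/def2-TZVP//B3LYP-D3(BJ)/def2-SVP in the gas phase came out 0.3 kcal/mol too high, which counts as a hit.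

B: And beyond the bare electronic energy?

A: Zero-point energy is the vibrational energy a molecule keeps even in its lowest state. With it comes a barrier of 21.1 kcal/mol in electronic energy with zero-point energy above the reactant at its lowest located minimum at ωB97M-V/def2-TZVP//B3LYP-D3(BJ)/def2-SVP in the gas phase. Enthalpy brings a barrier of 21.2 kcal/mol in enthalpy above the reactant at its lowest located minimum at ωB97M-V/def2-TZVP//B3LYP-D3(BJ)/def2-SVP in the gas phase. Next stands a barrier of 20.9 kcal/mol in free energy (harmonic, 1 atm) above the reactant at its lowest located minimum at ωB97M-V/def2-TZVP//B3LYP-D3(BJ)/def2-SVP in the gas phase. The low-mode treatment gives a barrier of 20.8 kcal/mol in free energy (low modes after Grimme, 1 atm) above the reactant at its lowest located minimum at ωB97M-V/def2-TZVP//B3LYP-D3(BJ)/def2-SVP in the gas phase. Switching the standard state leaves a barrier of 20.9 kcal/mol in free energy (harmonic, 1 M) above the reactant at its lowest located minimum at ωB97M-V/def2-TZVP//B3LYP-D3(BJ)/def2-SVP in the gas phase and a barrier of 20.8 kcal/mol in free energy (low modes after Grimme, 1 M) above the reactant at its lowest located minimum at ωB97M-V/def2-TZVP//B3LYP-D3(BJ)/def2-SVP in the gas phase.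

B: Same geometries, other levels?

A: With the saddle point and the minima on both sides kept as optimised at B3LYP-D3(BJ)/def2-SVP, the barrier in electronic energy above the reactant at its lowest located minimum in the gas phase comes to 15.6 kcal/mol at B3LYP-D3(BJ)/def2-SVP, 14.7 kcal/mol at B3LYP/6-31G(d), 22.1 kcal/mol at M06-2X/def2-TZVP, 21.9 kcal/mol at ωB97X-D/6-311+G(d,p) and 22.7 kcal/mol at ωB97M-V/def2-TZVP. Set beside the geometry's own level, going from B3LYP-D3(BJ)/def2-SVP to M06-2X/def2-TZVP//B3LYP-D3(BJ)/def2-SVP, in electronic energy in the gas phase, raises the barrier, counted from the reactant at its lowest located minimum, by 6.5 kcal/mol. Likewise, going from B3LYP-D3(BJ)/def2-SVP to ωB97X-D/6-311+G(d,p)//B3LYP-D3(BJ)/def2-SVP, in electronic energy in the gas phase, raises the barrier, counted from the reactant at its lowest located minimum, by 6.3 kcal/mol. As for the third comparison, going from B3LYP-D3(BJ)/def2-SVP to B3LYP/6-31G(d)//B3LYP-D3(BJ)/def2-SVP, in electronic energy in the gas phase, moves the barrier, counted from the reactant at its lowest located minimum, by 0.9 kcal/mol, which counts as about the same.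

B: And a continuum solvent?

A: Going from the gas phase to a conductor-like polarizable continuum model of acetonitrile at B3LYP-D3(BJ)/def2-SVP, in electronic energy, moves the barrier, counted from the reactant at its lowest located minimum, by 0.1 kcal/mol, which counts as about the same, and going from the gas phase to the SMD (solvation model based on density) continuum model of acetonitrile at B3LYP-D3(BJ)/def2-SVP, in electronic energy, moves the barrier, counted from the reactant at its lowest located minimum, by 0.2 kcal/mol, which counts as about the same. Next, going from the gas phase to a conductor-like polarizable continuum model of toluene at B3LYP-D3(BJ)/def2-SVP, in electronic energy, moves the barrier, counted from the reactant at its lowest located minimum, by 0.0 kcal/mol, which counts as about the same, and going from the gas phase to the SMD (solvation model based on density) continuum model of toluene at B3LYP-D3(BJ)/def2-SVP, in electronic energy, moves the barrier, counted from the reactant at its lowest located minimum, by 0.2 kcal/mol, which counts as about the same.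

B: Where does the step lead?

A: The path ends with a reaction energy of 1.3 kcal/mol in electronic energy between the minima at the two ends of the path at ωB97M-V/def2-TZVP//B3LYP-D3(BJ)/def2-SVP in the gas phase. The same minima carry a reaction energy of 2.7 kcal/mol in electronic energy between the minima at the two ends of the path at B3LYP-D3(BJ)/def2-SVP in the gas phase. The two products then have a reaction energy of 3.0 kcal/mol in electronic energy between the separate, relaxed molecules of the two sides at ωB97M-V/def2-TZVP//B3LYP-D3(BJ)/def2-SVP in the gas phase. The blind forecast of 6.0 kcal/mol for the reaction energy in electronic energy between the separate, relaxed molecules of the two sides at ωB97M-V/def2-TZVP//B3LYP-D3(BJ)/def2-SVP in the gas phase came out 3.0 kcal/mol too high.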